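The question is which bonds change in `N[CH2:1]O.C[CH:7]=O>>C[C:7](=O)[CH:1](N)O.[H][H]`, what course they take along the path, and how high the barrier stands.

C1 carries an amino group, a hydroxyl group and two hydrogens, one of which is H1. C7 is a carbonyl carbon: it carries a doubly bonded oxygen, a methyl group and the hydrogen H7. The amino and hydroxyl groups stay on C1 in the drawn product `C[C:7](=O)[CH:1](N)O`, and the methyl group and the oxygen stay on C7. Two bonds break, C1-H1 and C7-H7. Two bonds form, C1-C7 and H1-H7, so the carbonyl carbon now bears C1 in the place of H7, and the two hydrogens leave as `[H][H]`. At the transition state the reacting atoms form a ring of four atoms.

What should such an exchange cost? The forecaster reasoned that a cyclic four-center exchange between closed-shell partners would be costly. The two hydrogens would have to approach each other while still partly bound to carbon. The forecaster expected the lone pairs of the amino and hydroxyl groups to push electron density into the C1-H1 bond and make H1 hydridic. The carbonyl group on C7 was thought to accept the negative charge that would develop there. The forecaster concluded that this push and pull would lower the barrier but would not make the step easy.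

The same polarization suggested a sequence to the forecaster. A hydride-like motion of H1 toward H7 was expected to be the driving event. The forecaster pictured H1 leaving C1 and meeting H7 while C1 and C7 were still far apart. C1 and C7 would then close their bond only once the two hydrogens were essentially joined. That sequence would give a path with two recognizable stages through one saddle point. The forecaster judged that this saddle point would lie centrally along the overall coordinate, with both carbon-hydrogen bonds well stretched and the carbon-carbon bond still largely unformed.

Now to the calculation. The level is B3LYP-D3(BJ)/def2-SVP in the gas phase and the energies are given in electronic energy, unless something else is named; a barrier is counted from the complex of the two partners. Charges are IAO charges and bond orders are Wiberg bond orders in the IAO basis.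

Partway up the climb, the molecule to inspect is the four-atom array itself: how far apart do H1 and H7 stand, and how much bonding do C1-H1 and C7-H7 retain? 48% into the stretch of the path in which the bonds change, the electronic energy at B3LYP-D3(BJ)/def2-SVP in the gas phase stands at 62.2 kcal/mol above the complex of the two partners; H1-H7 is 1.30 Å long (bond order 0.05), C1-C7 is 2.04 Å long (0.27), C1-H1 is 1.37 Å long (0.36), C7-H7 is 1.22 Å long (0.73).

Where does the transition state lie? The transition state lies at 61% of the stretch of the path in which the bonds change. The blind forecast that the transition state would be central holds: judged by how far the bond changes have come, the transition state is central.

How high is it? The saddle point corresponds to a 76.9 kcal/mol barrier in electronic energy above the complex of the two partners at B3LYP-D3(BJ)/def2-SVP in the gas phase. Beside it stands an 81.2 kcal/mol barrier in electronic energy above the complex of the two partners at ωB97M-V/def2-TZVP//B3LYP-D3(BJ)/def2-SVP in the gas phase. On the height, the blind forecast of 58.0 kcal/mol for the barrier in electronic energy above the complex of the two partners at B3LYP-D3(BJ)/def2-SVP in the gas phase was 18.9 kcal/mol too low.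

Which of the two breaking bonds has moved on further at the saddle point? At the transition state, C1-H1 is further along than C7-H7.

Do the bonds change together or one after the other? Along the path C7-H7 and C1-C7 change together. As for the sequence of the two forming bonds, the blind forecast that H1-H7 would change before C1-C7 along the path has the bond orders leaning against it: they put C1-C7 ahead partway up the climb (the two are level later on), though not by enough on every measure for a firm call. The forecast that the path would run in two stages does not hold: the path runs in one stage.

Beyond the saddle point, the things to inspect are the contact between the two hydrogens, the new carbon-carbon bond and whatever bonding remains in the two old carbon-hydrogen bonds. 76% into the stretch of the path in which the bonds change, the electronic energy at B3LYP-D3(BJ)/def2-SVP in the gas phase stands at 62.5 kcal/mol above the complex of the two partners; H1-H7 is 0.81 Å long (bond order 0.67), C1-C7 is 1.90 Å long (0.67), C1-H1 is 1.96 Å long (0.02), C7-H7 is 1.68 Å long (0.16). The point at 76% of that stretch is not the path's end: its energy stands 56.6 kcal/mol above the minimum at the product end of the path. The step as a whole comes with a 5.9 kcal/mol reaction energy in electronic energy between the minima at the two ends of the path at B3LYP-D3(BJ)/def2-SVP in the gas phase.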